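`Clc1ccccc1/[CH:5]=[S+:7]/[O-:4].CS[CH:9]=[CH2:2]`

Notes to self, starting from the drawing. C5 carries a hydrogen and a phenyl ring with a chlorine ortho to the attachment point. C5 is double-bonded to S7, and S7 holds O4, with a formal plus on S7 and a formal minus on O4. On the alkene, C9 carries the methylthio group and C2 is a plain methylene end. The step in full: `Clc1ccccc1/[CH:5]=[S+:7]/[O-:4].CS[CH:9]=[CH2:2]>>CS[C@H:9]1[O:4][S:7][C@@H:5](c2ccccc2Cl)[CH2:2]1`.

As drawn, from left to right, this step is a 1,3-dipolar cycloaddition of a sulfine (a thiocarbonyl oxide) to an alkene.

Two bonds form, C5-C2 and O4-C9. C5 pairs with the methylene end C2, and O4 pairs with C9, the carbon holding the methylthio group. C5-S7 drops to a single bond, and C2-C9 drops to a single bond too. The product ring as drawn has five atoms: read around it from C9 through O4, S7, C5 and C2, then back to C9. The chlorophenyl ring stays on C5 and the methylthio group stays on C9. Three things the drawing leaves open, to ask when the path gets there: how high the climb is, how the two new bonds share the path, and where the top lies.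

Conventions for these notes: energies are given in electronic energy at B3LYP-D3(BJ)/def2-SVP in the gas phase, unless something else is named, and a barrier is counted from the complex of the two partners. Also, charges are IAO charges and bond orders are Wiberg bond orders in the IAO basis.

The atoms to watch are C5 and C2 on one side, O4 and C9 on the other. In the calculation, 1% into the stretch of the path in which the bonds change, the electronic energy at B3LYP-D3(BJ)/def2-SVP in the gas phase stands at 3.3 kcal/mol above the complex of the two partners; C5-C2 is 2.60 Å long (bond order 0.10), O4-C9 is 2.80 Å long (0.04).

How high is the climb? The calculation finds a barrier in electronic energy above the complex of the two partners at B3LYP-D3(BJ)/def2-SVP in the gas phase that comes to 10.9 kcal/mol. Right beside it sits a barrier in electronic energy above the complex of the two partners at ωB97M-V/def2-TZVP//B3LYP-D3(BJ)/def2-SVP in the gas phase that comes to 16.3 kcal/mol.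

Do C5-C2 and O4-C9 change together or one after the other? Along the path O4-C9 lags behind C5-C2. In numbers, C5-C2 is half changed at 35% of the stretch of the path in which the bonds change, and O4-C9 is half changed at 69% of that stretch. Along the path the bonds change in one stage.

Where does the transition state lie? The transition state comes at 36% of the stretch of the path in which the bonds change. The two forming bonds have made 36% of their change in bond order at the transition state, on average: by that measure (under 40% early, over 60% late) it is early; where it lies on the way, in per cent of the stretch, is another measure.

Back to C5-C2 and O4-C9 for the transition state itself: 36% into the stretch of the path in which the bonds change, the electronic energy at B3LYP-D3(BJ)/def2-SVP in the gas phase stands at 10.9 kcal/mol above the complex of the two partners; C5-C2 is 2.00 Å long (bond order 0.52), O4-C9 is 2.52 Å long (0.20). The point at 36% of that stretch is not the path's end: its energy stands 43.2 kcal/mol above the minimum at the product end of the path. For the step as a whole, the calculation has a reaction energy in electronic energy between the minima at the two ends of the path at B3LYP-D3(BJ)/def2-SVP in the gas phase that comes to -32.3 kcal/mol.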